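At the reactant end of the path, the two partners are two separate molecules, and every bond stands as drawn on the left of the reaction `O=c1o[cH:9][cH:8][cH:3][cH:5]1.COB(OC)[CH:1]=[CH2:7]>>COB(OC)[C@H:1]1[C@H:9]2OC(=O)[C@H:5]([CH:3]=[CH:8]2)[CH2:7]1`. As drawn, from left to right, this step is a Diels-Alder reaction of a 2-pyrone with an alkene. The cyclic partner `O=c1[cH:5][cH:3][cH:8][cH:9]o1` is a six-membered ring of five carbon atoms and one oxygen atom, and one of the ring carbons carries a carbonyl oxygen. Going round from the ring oxygen, the atoms run C9, C8, C3, C5 and then the carbonyl carbon, which closes the ring back to that oxygen. The alkene `[CH2:7]=[CH:1]B(OC)OC` has two carbon atoms joined by a double bond: C1 carries a boron atom with two methoxy groups, and C7 is the methylene end.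

Reading the two sides of the drawing, C5 and C9 are the ring atoms that take up the alkene: C5-C7 forms and C9-C1 forms, so two bonds form and none breaks. C7-C1 drops to a single bond. In the ring, C3-C8 rises to a double bond, while C5-C3 and C8-C9 drop to single bonds. The ester group stays in place as a bridge between C5 and C9, and the boron atom stays on C1. C5, C3, C8, C9, C1 and C7 then make up a new carbon ring.

Unless something else is named, an energy here is an electronic energy at B3LYP-D3(BJ)/def2-SVP in the gas phase, and a barrier is counted from the complex of the two partners. Bond orders are Wiberg bond orders in the IAO basis. How far apart do C5 and C7, and C9 and C1, stand on the way up? 24% into the stretch of the path in which the bonds change, the electronic energy at B3LYP-D3(BJ)/def2-SVP in the gas phase stands at 15.7 kcal/mol above the complex of the two partners; C5-C7 is 2.46 Å long (bond order 0.14), C9-C1 is 2.44 Å long (0.14). The path runs in one stage.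

Where does the transition state lie? The transition state comes at 49% of the stretch of the path in which the bonds change. The climb to it comes out as a 21.3 kcal/mol barrier in electronic energy above the complex of the two partners at B3LYP-D3(BJ)/def2-SVP in the gas phase. Beside it stands a 23.4 kcal/mol barrier in electronic energy above the complex of the two partners at ωB97M-V/def2-TZVP//B3LYP-D3(BJ)/def2-SVP in the gas phase. How far have the bond changes come at that saddle point? Judged by how far the bond changes have come at the transition state, 41% on average (under 40% early, over 60% late), the transition state is central; the per cent of the stretch says where it lies on the way, which is another measure. Which of the two new bonds, C5-C7 or C9-C1, has come further there? C5-C7 and C9-C1 are about equally far along at the transition state. And along the whole path, do they change together or one after the other? Along the path C5-C7 and C9-C1 change together. At which point is each of them half changed? C5-C7 is half changed at 55% of the stretch of the path in which the bonds change, and C9-C1 is half changed at 55% of that stretch.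

The atoms to look at now are again C5 and C7, C9 and C1, on the other side of the transition state. 98% into the stretch of the path in which the bonds change, the electronic energy at B3LYP-D3(BJ)/def2-SVP in the gas phase stands at 8.5 kcal/mol below the complex of the two partners; C5-C7 is 1.68 Å long (bond order 0.90), C9-C1 is 1.65 Å long (0.90). At 98% of that stretch the path is not yet at its end: the energy there lies 6.8 kcal/mol above the minimum at the product end of the path. The calculation gives a reaction energy in electronic energy between the minima at the two ends of the path at B3LYP-D3(BJ)/def2-SVP in the gas phase that comes to -15.3 kcal/mol.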